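The bonds to be made and broken are read from the reaction as drawn, `C/[N+:4]([CH2-:5])=[CH:9]/[C:1](C)=[O:2].Cl[C:8]#[CH:10]>>C[N:4]1[CH2:5][C:8](Cl)=[CH:10][C@H:9]1[C:1](C)=[O:2]`. The step drawn here, read from left to right, is a 1,3-dipolar cycloaddition of an azomethine ylide to an alkyne. The azomethine ylide `C/[N+:4]([CH2-:5])=[CH:9]/[C:1](C)=[O:2]` has a positive formal charge on N4, which bears a methyl group, a double bond to C9 and a single bond to C5. C5 is a methylene end with a negative formal charge. C9 carries one hydrogen and an acetyl group, whose carbonyl carbon is C1 and whose oxygen is O2. The alkyne `Cl[C:8]#[CH:10]` joins C8 and C10 by a triple bond; C8 bears chlorine and C10 bears hydrogen. Two new bonds stand on the right side: C9-C10 forms between the acetyl-bearing carbon and the hydrogen-bearing alkyne carbon, and C5-C8 forms between the methylene end and the chlorine-bearing carbon. The product holds every atom of the two reactants, and no connection between atoms is gone. In the product `C[N:4]1[CH2:5][C:8](Cl)=[CH:10][C@H:9]1[C:1](C)=[O:2]` the new bonds close a five-membered ring with N4 as its one nitrogen. C10-C8 is a double bond there. N4 is bonded to C9 by a single bond, and neither N4 nor C5 carries a formal charge. C9 is a stereocentre, drawn with one defined configuration. Both levels are run on one set of geometries, from B3LYP-D3(BJ)/def2-SVP; electronic energies in the gas phase are used throughout; a reaction energy is the difference between the separate, relaxed molecules of the two sides. From B3LYP-D3(BJ)/def2-SVP to ωB97M-V/def2-TZVP this step's reaction energy goes from -75.4 kcal/mol to -78.7 kcal/mol; the shift is -3.3 kcal/mol. Over 482 counted steps of this class, shifts run from -5.5 kcal/mol to -1.4 kcal/mol in eight cases of ten, with a median of -3.8 kcal/mol; this step is among those counted and lies inside that span. Given a further step of the class, the estimate of the reaction energy at ωB97M-V/def2-TZVP is the value at B3LYP-D3(BJ)/def2-SVP less 3.8 kcal/mol, with a margin of 2.4 kcal/mol, as far as that span reaches from the median; the margin tells how well the one level can stand in for the other in this class, not how accurate either is. For this step the rule yields -75.4 kcal/mol less 3.8 kcal/mol, that is -79.2 kcal/mol, where ωB97M-V/def2-TZVP gives -78.7 kcal/mol, 0.5 kcal/mol away, inside the margin.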